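We begin at the reactant end of the path, with two molecules on the board, and I want you to read them carefully. On one side you have `C#[N+][S-]`, on the other `O=C1CCC1`. The step as drawn, with labels on the reacting atoms, is `[CH:1]#[N+:6][S-:3].C1C[C:7](=[O:9])C1>>C1C[C:7]2(C1)[CH:1]=[N:6][S:3][O:9]2`. The step drawn here, read from left to right, is a 1,3-dipolar cycloaddition of a nitrile sulfide to a carbonyl group. This way round is computed here as a rival to the other one; whether partners of these two kinds take it in an experiment is not said here.

Take the first partner. It is a chain of three heavy atoms: C1 carries one hydrogen and is joined by a triple bond to N6, N6 has a formal plus charge, and S3, at the other end, has a formal minus charge. Now the second partner. It is a ring of four carbon atoms, and one of them, C7, carries O9 through a double bond.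

Now compare the two sides. The product, `[CH:1]1=[N:6][S:3][O:9][C:7]12CCC2`, holds a five-membered ring that shares one carbon with a four-membered ring. Nothing is lost: every atom of both partners turns up in the product, so two molecules become one. Two new bonds have to form, C1-C7 and S3-O9, so each end of the chain ends up tied to the carbonyl group. C7-O9 drops to a single bond. C1-N6, drawn triple on the left, is drawn double on the right, and the two formal charges are gone. Look at where the atoms end up: C1 keeps its hydrogen and has a new single bond to C7. C7 has four single bonds, two to ring carbons, one to C1 and one to O9. O9 is joined to C7 and S3, and S3 is joined to O9 and N6.

Two conventions for the numbers. Unless something else is named, an energy here is an electronic energy at B3LYP-D3(BJ)/def2-SVP in the gas phase, and a barrier is counted from the complex of the two partners. By bond order is meant the Wiberg bond order in the IAO basis, by charge the IAO charge.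

Now walk along the path, and watch C1-C7 and S3-O9, the two bonds drawn new on the right. 24% into the stretch of the path in which the bonds change, the electronic energy at B3LYP-D3(BJ)/def2-SVP in the gas phase stands at 18.2 kcal/mol above the complex of the two partners; C1-C7 is 2.16 Å long (bond order 0.23), S3-O9 is 2.65 Å long (0.13).

Where does the transition state lie? The transition state lies at 36% of the stretch of the path in which the bonds change. How high is it? The calculation gives a 20.4 kcal/mol barrier in electronic energy above the complex of the two partners at B3LYP-D3(BJ)/def2-SVP in the gas phase. Beside it stands a 24.3 kcal/mol barrier in electronic energy above the complex of the two partners at ωB97M-V/def2-TZVP//B3LYP-D3(BJ)/def2-SVP in the gas phase. How far have the two new bonds come at that point, in bond order? The two forming bonds have made 35% of their change in bond order at the transition state, on average: by that measure (under 40% early, over 60% late) it is early; where it lies on the way, in per cent of the stretch, is another measure. Along the path the bonds change in one stage.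

Go on along the path and look again at C1-C7 and S3-O9. 74% into the stretch of the path in which the bonds change, the electronic energy at B3LYP-D3(BJ)/def2-SVP in the gas phase stands at 8.2 kcal/mol above the complex of the two partners; C1-C7 is 1.55 Å long (bond order 0.90), S3-O9 is 2.24 Å long (0.59). At 74% of that stretch the path is not yet at its end: the energy there lies 18.8 kcal/mol above the minimum at the product end of the path. Overall you have a reaction energy in electronic energy between the minima at the two ends of the path at B3LYP-D3(BJ)/def2-SVP in the gas phase that comes to -10.6 kcal/mol. On the same geometries the more reliable ωB97M-V/def2-TZVP gives this step a reaction energy of -21.9 kcal/mol.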